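How high is the barrier of this step, and how much does that number depend on the level of theory: `COC[C:9]#[N+:5][CH2-:7].CCN(C)[C:4]#[N:3]>>CCN(C)[C:4]1=[N:3][CH2:7][N:5]=[C:9]1COC`?

Start with the bonds. Two bonds have to be made: C9-C4 forms and C7-N3 forms. As drawn, no bond has to be cut completely. C4-N3 and N5-C9 are each drawn as a triple bond on the left and as a double bond on the right.

Now look at each partner as drawn. In the first, C7 is a methylene end with a formal negative charge. It is bonded to N5, which carries a formal positive charge, and N5 is triply bonded to C9, which bears the methoxymethyl group. In the second, C4 carries a nitrogen with an ethyl and a methyl group, and N3 is the terminal nitrogen of the cyano group. The two new bonds close a five-membered ring in the product.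

The step drawn here, read from left to right, is a 1,3-dipolar cycloaddition of a nitrile ylide to a cyano group.

Now for the number you asked about. The saddle point and the minima on both sides were optimised at B3LYP-D3(BJ)/def2-SVP, and each other level here is a single point on those same geometries. That leaves two questions open. What does going to each other level do to the barrier? And what height does the barrier have at each one?

We need one convention before any energy: unless something else is named, barriers are counted from the separated molecules and given in electronic energy, in the gas phase, at B3LYP-D3(BJ)/def2-SVP.

Keep the structures fixed and take the shifts in the order of the names, one functional after another and one basis set after another. For the first single point, set against B3LYP-D3(BJ)/def2-SVP, B3LYP/6-31G(d)//B3LYP-D3(BJ)/def2-SVP raises the barrier, counted from the separated molecules, by 5.1 kcal/mol; both barriers are in electronic energy in the gas phase. Second in line, set against B3LYP-D3(BJ)/def2-SVP, B3LYP/def2-SVP//B3LYP-D3(BJ)/def2-SVP raises the barrier, counted from the separated molecules, by 6.7 kcal/mol; both barriers are in electronic energy in the gas phase. With the third single point, set against B3LYP-D3(BJ)/def2-SVP, PBE0-D3(BJ)/def2-SVP//B3LYP-D3(BJ)/def2-SVP moves the barrier, counted from the separated molecules, by 0.8 kcal/mol: the two values count as about the same; both barriers are in electronic energy in the gas phase. The fourth changes the basis set of the third: set against B3LYP-D3(BJ)/def2-SVP, PBE0-D3(BJ)/def2-TZVP//B3LYP-D3(BJ)/def2-SVP moves the barrier, counted from the separated molecules, by 0.6 kcal/mol: the two values count as about the same; both barriers are in electronic energy in the gas phase. For the fifth and final single point, set against B3LYP-D3(BJ)/def2-SVP, ωB97X-D/def2-TZVP//B3LYP-D3(BJ)/def2-SVP raises the barrier, counted from the separated molecules, by 4.0 kcal/mol; both barriers are in electronic energy in the gas phase.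

With the shifts in hand, we can take the heights themselves in that same order. As computed, keeping the structures of the saddle point and of the minima on both sides as B3LYP-D3(BJ)/def2-SVP gave them, the barrier in electronic energy above the separated molecules in the gas phase is 6.2 kcal/mol at B3LYP-D3(BJ)/def2-SVP, 11.3 kcal/mol at B3LYP/6-31G(d), 12.9 kcal/mol at B3LYP/def2-SVP, 5.4 kcal/mol at PBE0-D3(BJ)/def2-SVP, 6.8 kcal/mol at PBE0-D3(BJ)/def2-TZVP and 10.2 kcal/mol at ωB97X-D/def2-TZVP.

What energy separates the two sides of the drawn reaction? In the calculation, the geometry's own level shows a reaction energy of -69.6 kcal/mol at B3LYP-D3(BJ)/def2-SVP in the gas phase, in electronic energy, between the separate, relaxed molecules of the two sides. The first single point comes to a reaction energy of -63.7 kcal/mol at B3LYP/6-31G(d)//B3LYP-D3(BJ)/def2-SVP in the gas phase, in electronic energy, between the separate, relaxed molecules of the two sides. The second gives a reaction energy of -61.8 kcal/mol at B3LYP/def2-SVP//B3LYP-D3(BJ)/def2-SVP in the gas phase, in electronic energy, between the separate, relaxed molecules of the two sides. For the third, we have a reaction energy of -79.7 kcal/mol at PBE0-D3(BJ)/def2-SVP//B3LYP-D3(BJ)/def2-SVP in the gas phase, in electronic energy, between the separate, relaxed molecules of the two sides. The fourth shows a reaction energy of -74.2 kcal/mol at PBE0-D3(BJ)/def2-TZVP//B3LYP-D3(BJ)/def2-SVP in the gas phase, in electronic energy, between the separate, relaxed molecules of the two sides. The fifth closes the series with a reaction energy of -70.5 kcal/mol at ωB97X-D/def2-TZVP//B3LYP-D3(BJ)/def2-SVP in the gas phase, in electronic energy, between the separate, relaxed molecules of the two sides.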